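`CC(C)(C)O[C:1]1=[CH:5][CH2:4][S:8][CH:7]=[CH:9]1`

A tert-butoxy group sits on C1, and it is the one substituent on the ring. C4 is a ring methylene carbon bonded to S8, and C7 carries one hydrogen. The step as drawn is `CC(C)(C)O[C:1]1=[CH:5][CH2:4][S:8][CH:7]=[CH:9]1>>CC(C)(C)O/[C:1]([CH:5]=[CH2:4])=[CH:9]/[CH:7]=[S:8]`. As drawn, from left to right, this step is a six-electron ring opening of a 2H-thiopyran, in which the bond from sulfur to the saturated ring carbon breaks, to an open-chain thiocarbonyl compound with a cis middle double bond.

On the left stands `CC(C)(C)O[C:1]1=[CH:5][CH2:4][S:8][CH:7]=[CH:9]1`, a six-membered ring of five carbons and one sulfur, with two carbon-carbon double bonds in it. On the right stands `[CH2:4]=[CH:5]/[C:1](=[CH:9]\[CH:7]=[S:8])OC(C)(C)C`, an open chain with a vinyl group at one end and a thiocarbonyl group at the other. The one bond that is gone is S8-C4, and that cut is what opens the ring. No bond forms between atoms that were unconnected on the left. The remaining changes run along the chain of atoms between C4 and S8. C4-C5 rises to a double bond, which makes C4 the methylene end of the vinyl group. C5-C1 drops to a single bond. C1-C9 rises to a double bond, and the tert-butoxy group on C1 now stands on this double bond. C9-C7 drops to a single bond. S8-C7 rises to a double bond, which leaves S8 as a terminal sulfur bonded to C7 alone, and C7 with its one hydrogen as the thiocarbonyl carbon.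

Both reaction energies are differences between the reactant and the product, each at its lowest located minimum, product side less reactant side; geometries, harmonic frequencies and energies are all computed at B3LYP-D3(BJ)/def2-SVP in the gas phase; the class is one in which one molecule becomes another; 298.15 K, every species an ideal gas at 1 atm. This step's reaction energy is 9.0 kcal/mol in electronic energy and 7.5 kcal/mol in free energy: a correction of -1.5 kcal/mol. By itself the entropy term is -1.6 kcal/mol: no molecule is gained or lost, so little free motion is traded for vibration or back; the rest of the correction, +0.1 kcal/mol, is zero-point energy and thermal enthalpy. Whatever the class, over 14,077 computed steps in which one molecule becomes another, the largest with 26 non-hydrogen atoms, the median of the corrections is 0.0 kcal/mol and four in five fall between -1.7 kcal/mol and +2.8 kcal/mol; for a step whose class is not counted, that gives: the electronic reaction energy as it stands, margin 2.8 kcal/mol. The 290 steps counted for this class have their median correction at -2.8 kcal/mol, and four in five of the corrections lie between -3.5 kcal/mol and -2.0 kcal/mol; this step's own correction lies over that range. With the class known, take 2.8 kcal/mol off a further step's electronic reaction energy to get the one in free energy, with a margin of 0.8 kcal/mol, that range's farthest reach from its median; such a margin covers the correction alone and says nothing of how accurate either reaction energy is. On this step the coarser rule adds nothing: 9.0 kcal/mol against 7.5 kcal/mol computed, 1.5 kcal/mol apart, inside the coarser rule's margin of 2.8 kcal/mol. Worked with the class's median, 9.0 kcal/mol less 2.8 kcal/mol comes to 6.2 kcal/mol, 1.3 kcal/mol from the computed 7.5 kcal/mol, outside the class's margin of 0.8 kcal/mol; the nearer estimate is the class's.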